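`O=[CH:5][CH2:8]O.CO[CH:1]=[CH2:4]`

Take the labels C1, C4, C5 and C8 in `O=[CH:5][CH2:8]O.CO[CH:1]=[CH2:4]>>CO[CH:1]([CH2:4][CH:5]=O)[CH2:8]O`: these four atoms carry every bond that has to be made or broken. The steps of one class all share one pattern of changing bonds between the same elements; in this step two carbon-carbon bonds form, a carbon-carbon bond breaks and a carbon-carbon double bond becomes a single bond; the members are steps that start from two molecules, taken from a public data set and computed anew. In the steps of one class the same bonds change and the same ones share an atom; the members have at most 10 non-hydrogen atoms.

One molecule, `O=[CH:5][CH2:8]O`, is glycolaldehyde. Its C5 is the aldehyde carbon, with a doubly bonded oxygen and one hydrogen, and its C8 is a methylene carbon bearing a hydroxyl group. The other molecule, `[CH2:4]=[CH:1]OC`, is methyl vinyl ether. C1 and C4 are the two carbons of its double bond: C1 bears the methoxy group and one hydrogen, and C4 is the methylene end. C8-C5, the single bond that joins the two carbons of glycolaldehyde, breaks. C8-C1 forms, tying the hydroxyl-bearing carbon to the methoxy-bearing carbon. C5-C4 forms in the same step, tying the aldehyde carbon to the methylene end. C1-C4 drops to a single bond. At the saddle point the reacting atoms C1, C4, C5 and C8 form a ring of four atoms. The product, `CO[CH:1]([CH2:8]O)[CH2:4][CH:5]=O`, holds the two new carbon-carbon bonds: C1 now bears the methoxy group, one hydrogen, C4 and C8; C4 is a methylene carbon between C1 and C5; C5 bears its oxygen, its hydrogen and C4; C8 bears its hydroxyl group and C1.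

In this class two molecules meet at the saddle point; level, geometries and harmonic frequencies: B3LYP-D3(BJ)/def2-SVP, gas phase; both barriers count from the separated molecules. At absolute zero the vibrations still hold energy, the zero-point energy; its change up to the saddle point corrects the electronic barrier. In electronic energy the barrier is 50.9 kcal/mol, with zero-point energy 52.2 kcal/mol: this step's correction comes to +1.3 kcal/mol. Counted over 186 of the class's steps, the correction has a median of +0.9 kcal/mol; the middle four fifths reach from +0.1 kcal/mol to +1.5 kcal/mol; the step told here lies inside that range. Adding 0.9 kcal/mol to the electronic barrier of each of these steps gave the one with zero-point energy to within 0.8 kcal/mol in at least four cases in five: the margin to keep. Applied here the rule yields 51.8 kcal/mol, the calculation 52.2 kcal/mol; that leaves 0.4 kcal/mol, which is inside the margin.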